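The starting molecule holds a four-membered ring made of one oxygen and three carbons. In `C[C:5]1(C)[O:9][CH:2]=[C:4]1c1ncco1` two methyl groups sit on C5, an oxazole ring sits on C4 and a single hydrogen sits on C2. O9 is bonded to C5 and to C2, and the double bond of the four-membered ring joins C2 to C4.

The full change as drawn is `C[C:5]1(C)[O:9][CH:2]=[C:4]1c1ncco1>>C[C:5](C)=[C:4](c1ncco1)[CH:2]=[O:9]`.

The step drawn here, read from left to right, is a four-electron ring opening of a 2H-oxete.

What has to happen to the bonds? Reading the two sides against each other, O9-C5 breaks and the ring is open. Three further bonds differ in the drawing: O9-C2 rises to a double bond, C4-C5 rises to a double bond, and C2-C4 drops to a single bond. The methyl groups, the hydrogen and the oxazole ring stay on the atoms that carry them.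

How far has O9-C5 stretched by the transition state? The calculation has O9-C5 measuring 1.51 Å at the reactant end of the path and O9-C5 measuring 2.11 Å at the transition state.

How much of that bond has gone at this point? For this question and the ones that come next, by bond order is meant the Wiberg bond order in the IAO basis, by charge the IAO charge, at B3LYP-D3(BJ)/def2-SVP. O9-C5 stands at 60% of its change in bond order at the transition state, with an O9-C5 bond order of 0.38.

And what of the three bonds that change their order? Alongside it stand an O9-C2 bond order of 1.46, a C4-C5 bond order of 1.13 and a C2-C4 bond order of 1.39.

Does charge move onto the oxygen as the ring opens? O9 has -0.36 e on O9 at the reactant end of the path and -0.45 e on O9 at the transition state. The carbon at the other end of the breaking bond has 0.27 e on C5 at the reactant end of the path and 0.30 e on C5 at the transition state.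

Where does this structure lie between the two ends, and do the bonds change in a single sweep or in separate phases? The saddle point is late, and along the path the bonds change in one stage.

What remains is the energy: how high is the pass, and where does the step end? Here the level is ωB97M-V/def2-TZVP//B3LYP-D3(BJ)/def2-SVP in the gas phase, the energies are given in electronic energy and a barrier is counted from the minimum at the reactant end of the path, unless something else is named. The path from the four-membered ring to the saddle point has a barrier that comes to 26.0 kcal/mol above the minimum at the reactant end of the path, in electronic energy at ωB97M-V/def2-TZVP//B3LYP-D3(BJ)/def2-SVP in the gas phase. At the other end stands `CC(C)=C(C=O)c1ncco1`, with a reaction energy that comes to -15.3 kcal/mol between the minima at the two ends of the path, in electronic energy at ωB97M-V/def2-TZVP//B3LYP-D3(BJ)/def2-SVP in the gas phase.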